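In `N=[C:8]=[CH2:6].OC[CH2:7][NH2:5]>>[H]/N=[CH:8]/[CH3:6].[H]/[N:5]=[CH:7]/CO`, C8-H7 and C6-H5 have to be made and C7-H7 and N5-H5 have to be broken. Two carbon-hydrogen bonds form, a carbon-hydrogen bond breaks, a hydrogen-nitrogen bond breaks, a carbon-nitrogen single bond becomes a double bond and a carbon-carbon double bond becomes a single bond: this pattern the step shares with the other members of its class, steps that start from two molecules, all from a public data set, all recomputed alike. Of a structure only the changing bonds, and which of them have an atom in common, decide on membership; 10 non-hydrogen atoms is the largest member's size.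

What are the two molecules? `[CH2:6]=[C:8]=N` is ketenimine: the central carbon C8 carries a double bond to the methylene carbon C6 and a double bond to a nitrogen that bears one hydrogen. `[NH2:5][CH2:7]CO` is ethanolamine: C7 bears N5, H7, one other hydrogen and the hydroxymethyl group, and N5 bears H5 and one other hydrogen.

Where does each hydrogen go? H7 passes from C7 to C8, and H5 passes from N5 to C6. C7 and N5 are neighbours, as are C8 and C6, so each molecule gives or takes its pair of hydrogens on two adjacent atoms. At the transition state the reacting atoms form a ring of six atoms.

What is new in the products? C7-N5 rises to a double bond and C6-C8 drops to a single bond. In `[H]/N=[CH:8]/[CH3:6]`, C8 now bears the former H7 and C6 has become a methyl carbon holding the former H5. In `[H]/[N:5]=[CH:7]/CO`, C7 bears one hydrogen and the hydroxymethyl group, and N5 bears one hydrogen.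

Barriers from the separated molecules, in electronic energy, in the gas phase, on geometries optimised at B3LYP-D3(BJ)/def2-SVP. +10.7 kcal/mol: by so much this step's barrier moves from B3LYP-D3(BJ)/def2-SVP, 40.1 kcal/mol, to ωB97M-V/def2-TZVP, 50.8 kcal/mol. Eight of ten of the 62 steps of its class computed alike show a move between +9.3 kcal/mol and +12.2 kcal/mol, with a median of +10.6 kcal/mol: this step lies inside that span. To estimate the barrier at ωB97M-V/def2-TZVP of a next step computed alike, take its barrier at B3LYP-D3(BJ)/def2-SVP, add the median of the class and keep 1.6 kcal/mol as allowance; eight of ten or more of the counted steps lay inside. Two distances for this step: 10.7 kcal/mol between its barriers at B3LYP-D3(BJ)/def2-SVP and at ωB97M-V/def2-TZVP as they stand, 0.1 kcal/mol once the median is added (50.7 kcal/mol): the latter is within the allowance. This step is itself among the 62 steps counted.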